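`O=[C:2]([N:3]=[N+:4]=[N-:6])[C:5](F)(F)F`

Start at C2. It carries the carbonyl oxygen, C5 of the trifluoromethyl group, and N3, the inner end of the azide chain N3-N4-N6, with its formal plus on N4 and formal minus on N6. So the reactant is `[N-:6]=[N+:4]=[N:3][C:2](=O)[C:5](F)(F)F`.

As drawn, from left to right, this step is a Curtius rearrangement.

Reading the two sides against each other: C5-N3 forms, C5-C2 breaks and N3-N4 breaks. C2-N3 rises to a double bond and N4-N6 rises to a triple bond. N4 and N6 leave as dinitrogen, and the other product is `O=[C:2]=[N:3][C:5](F)(F)F`, with the trifluoromethyl group now on N3.

How hard should that be? The forecaster reasoned that the trifluoromethyl group would be a poor migrating group. It reasoned that the three fluorines would hold the electron pair of the breaking C5-C2 bond tightly and that this pair would be reluctant to bridge toward N3. The barrier should then sit above that of an ordinary alkyl or aryl case. It expected some help from the carbonyl oxygen and from a weak N3-N4 bond.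

For the energy of the whole step, the forecaster reasoned that the new triple bond in dinitrogen and the cumulated system of the product would make the step strongly favourable. It thought that lone pair repulsion with the fluorines would make the group less comfortable on nitrogen than on carbon and would trim the gain, but that premise is mistaken: a nitrogen lone pair stabilises an attached trifluoromethyl group by donating into the C-F antibonding orbitals.

For everything below, the level is ωB97M-V/def2-TZVP//B3LYP-D3(BJ)/def2-SVP in the gas phase and the energies are given in electronic energy, unless something else is named; a barrier is counted from the reactant at its lowest located minimum.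

The calculation arrives at a barrier of 32.3 kcal/mol in electronic energy above the reactant at its lowest located minimum at ωB97M-V/def2-TZVP//B3LYP-D3(BJ)/def2-SVP in the gas phase. Concerning the climb, the blind forecast of 36.0 kcal/mol for the barrier in electronic energy above the reactant at its lowest located minimum at ωB97M-V/def2-TZVP//B3LYP-D3(BJ)/def2-SVP in the gas phase was 3.7 kcal/mol too high.

For the two sides of the equation there is a reaction energy in electronic energy between the separate, relaxed molecules of the two sides at ωB97M-V/def2-TZVP//B3LYP-D3(BJ)/def2-SVP in the gas phase that comes to -64.9 kcal/mol. The blind forecast of -44.0 kcal/mol for the reaction energy in electronic energy between the separate, relaxed molecules of the two sides at ωB97M-V/def2-TZVP//B3LYP-D3(BJ)/def2-SVP in the gas phase was 20.9 kcal/mol too high.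

Now the same saddle point in other kinds of energy. With zero-point energy included, it stands as a barrier of 29.1 kcal/mol in electronic energy with zero-point energy above the reactant at its lowest located minimum at ωB97M-V/def2-TZVP//B3LYP-D3(BJ)/def2-SVP in the gas phase. Enthalpy gives a barrier of 29.7 kcal/mol in enthalpy above the reactant at its lowest located minimum at ωB97M-V/def2-TZVP//B3LYP-D3(BJ)/def2-SVP in the gas phase. Free energy gives a barrier of 27.9 kcal/mol in free energy (harmonic, 1 atm) above the reactant at its lowest located minimum at ωB97M-V/def2-TZVP//B3LYP-D3(BJ)/def2-SVP in the gas phase, and the change of standard state gives a barrier of 27.9 kcal/mol in free energy (harmonic, 1 M) above the reactant at its lowest located minimum at ωB97M-V/def2-TZVP//B3LYP-D3(BJ)/def2-SVP in the gas phase.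

The treatment of low modes after Grimme gives each vibration an entropy between that of a harmonic oscillator and that of a free rotor, the softer the vibration the closer to the rotor, while zero-point energy and enthalpy stay harmonic. Under that treatment the value is a barrier of 28.3 kcal/mol in free energy (low modes after Grimme, 1 atm) above the reactant at its lowest located minimum at ωB97M-V/def2-TZVP//B3LYP-D3(BJ)/def2-SVP in the gas phase. The other standard state gives a barrier of 28.3 kcal/mol in free energy (low modes after Grimme, 1 M) above the reactant at its lowest located minimum at ωB97M-V/def2-TZVP//B3LYP-D3(BJ)/def2-SVP in the gas phase.

The geometry's own level allows the same comparison. There, going from electronic energy to electronic energy with zero-point energy at B3LYP-D3(BJ)/def2-SVP in the gas phase lowers the barrier, counted from the reactant at its lowest located minimum, by 3.3 kcal/mol. Likewise, going from electronic energy to free energy (harmonic, 1 atm) at B3LYP-D3(BJ)/def2-SVP in the gas phase lowers the barrier, counted from the reactant at its lowest located minimum, by 4.5 kcal/mol.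

Last, the method, with the structures kept. On the geometries optimised at B3LYP-D3(BJ)/def2-SVP, the saddle point's and those of the minima on both sides, the barrier in electronic energy above the reactant at its lowest located minimum in the gas phase comes to 41.0 kcal/mol at B3LYP-D3(BJ)/def2-SVP, 34.7 kcal/mol at B3LYP-D3(BJ)/def2-TZVP, 37.4 kcal/mol at ωB97X-D/def2-TZVP and 32.3 kcal/mol at ωB97M-V/def2-TZVP. Counted as shifts, going from B3LYP-D3(BJ)/def2-SVP to B3LYP-D3(BJ)/def2-TZVP//B3LYP-D3(BJ)/def2-SVP, in electronic energy in the gas phase, lowers the barrier, counted from the reactant at its lowest located minimum, by 6.3 kcal/mol. Going from B3LYP-D3(BJ)/def2-SVP to ωB97X-D/def2-TZVP//B3LYP-D3(BJ)/def2-SVP, in electronic energy in the gas phase, lowers the barrier, counted from the reactant at its lowest located minimum, by 3.5 kcal/mol.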